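`C[N:4]([C:8](OC1CC1)=[O:2])[Si:5](C)(C)C>>C/[N:4]=[C:8](\OC1CC1)[O:2][Si:5](C)(C)C`

`C[N:4]([C:8](OCC#N)=[O:2])[Si:5](C)(C)C>>C/[N:4]=[C:8](\OCC#N)[O:2][Si:5](C)(C)C`

Read from left to right, both reactions drawn here are of one class: each is a 1,3-shift of a silyl group from nitrogen to oxygen.

The single change between the two structures lies in the group on the ester oxygen: the cyclopropyl member carries a three-membered carbon ring there, the cyanomethyl member a methylene carrying a cyano group. All other atoms are common to both. Each reactant is a carbamate, in which the carbonyl carbon C8 is double-bonded to O2 and singly bonded to N4 and to the unlabelled ester oxygen. N4 also bears a methyl group and, through Si5, a trimethylsilyl group. In both reactions the Si5-O2 bond forms and the Si5-N4 bond breaks. As drawn, N4-C8 rises to a double bond and C8-O2 drops to a single bond. The changed group stands further off from the reacting atoms: it sits neither on N4, O2 or Si5 nor next to any of them, and it reaches C8, the carbon that links N4 and O2, through the unlabelled oxygen. Each product has N4, still bearing its methyl group, doubly bonded to C8, and the trimethylsilyl group on O2. The ester oxygen remains on C8 with its cyclopropyl or cyanomethyl group.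

A gap is called only where it is larger than 1.0 kcal/mol; the kind of energy and the medium stay the same throughout: electronic energy, in the gas phase; a barrier means, for both members, the height above the reactant at its lowest located minimum; the energies at both levels rest on the geometries optimised at B3LYP-D3(BJ)/def2-SVP.

The barriers at B3LYP-D3(BJ)/def2-SVP are 24.3 kcal/mol for the cyclopropyl member and 26.2 kcal/mol for the cyanomethyl member: the two lie 1.9 kcal/mol apart, and the cyclopropyl member has the lower barrier.

At B3LYP-D3(BJ)/def2-TZVP the barrier is 23.6 kcal/mol for the cyclopropyl member and 25.5 kcal/mol for the cyanomethyl member: the cyclopropyl member has the lower barrier, by 1.9 kcal/mol.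

Going from B3LYP-D3(BJ)/def2-SVP to B3LYP-D3(BJ)/def2-TZVP, the barrier of the cyclopropyl member moves by -0.7 kcal/mol, that of the cyanomethyl member by -0.7 kcal/mol: taken as the cyanomethyl member's barrier less the cyclopropyl member's, the gap is +1.9 kcal/mol before the change and after, the same to the tenth.

Taking the counted pairs of the class together, 244 pairs of 171 reactions, by size, the median move is 0.5 kcal/mol for a barrier and 0.2 kcal/mol for a gap, and eight gaps of ten move by 0.4 kcal/mol or less; among the 162 pairs with a called gap at B3LYP-D3(BJ)/def2-SVP the order is the same at B3LYP-D3(BJ)/def2-TZVP for 150, the other way round for none and too close to call for 12; this pair is one of those counted.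

With a further pair of the class in view, the gap at B3LYP-D3(BJ)/def2-TZVP is estimated as the gap at B3LYP-D3(BJ)/def2-SVP, plus or minus 0.4 kcal/mol in eight cases of ten; the barriers themselves move at least twice as far: 0.5 kcal/mol in the median against 0.2 kcal/mol; these numbers are on the change of level alone, not on how true either level is.

The gap of this pair moves by 0.0 kcal/mol, which lies within the 0.4 kcal/mol that covers eight cases of ten; the pair's order holds: the cyclopropyl member has the lower barrier at B3LYP-D3(BJ)/def2-SVP and at B3LYP-D3(BJ)/def2-TZVP.

How often such an estimate holds was counted on some computed cases of the class; for further cases it may hold less often.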